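Here is the step on the board, and your eye goes straight to the groups at its reacting atoms: `COC(=O)[C:9]#[N+:4][O-:8].COC(=O)[C:7]#[C:6]C(F)(F)F>>COC(=O)[c:9]1[n:4][o:8][c:7](C(=O)OC)[c:6]1C(F)(F)F`. The step drawn here, read from left to right, is a 1,3-dipolar cycloaddition of a nitrile oxide to an alkyne.

Take the left side, and start with `COC(=O)[C:9]#[N+:4][O-:8]`. What sits on C9? A methyl ester group, joined to C9 through its carbonyl carbon. C9 is triple-bonded to N4; N4 carries a formal positive charge, and O8, singly bonded to N4, carries a formal negative charge. Now the partner, `COC(=O)[C:7]#[C:6]C(F)(F)F`. Its two reacting carbons, C6 and C7, share a triple bond, and each bears one group: C7 a methyl ester group of its own, C6 a trifluoromethyl group. You have a carbon end and an oxygen end on one molecule, and two differently substituted alkyne carbons on the other. Which end meets which carbon? The labels tell you: the oxygen end meets the carbon with the ester group, and the carbon end meets the carbon with the trifluoromethyl group.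

On the right stands `COC(=O)[c:9]1[n:4][o:8][c:7](C(=O)OC)[c:6]1C(F)(F)F`, a single neutral molecule. Two bonds form, C9-C6 and O8-C7. What do they make? A ring of five atoms, running C9, N4, O8, C7, C6. Does any pair of atoms bonded on the left come apart on the right? None does. What is gone from the drawing is both triple bonds and both formal charges.

Energies, geometries and harmonic frequencies alike come from B3LYP-D3(BJ)/def2-SVP, gas phase; for both reaction energies the reactant side's energy is taken off the product side's: a difference between the separate, relaxed molecules of the two sides; throughout this class two molecules become one; 298.15 K, every species an ideal gas at 1 atm. A correction of +18.9 kcal/mol leads from this step's reaction energy of -83.7 kcal/mol in electronic energy to -64.8 kcal/mol in free energy. By itself the entropy term is +16.3 kcal/mol: of two molecules' translation and rotation only one molecule's is left in the product; zero-point energy and thermal enthalpy make up the other +2.6 kcal/mol of the correction. Whatever the class, over 22,021 computed steps in which two molecules become one, the largest with 28 non-hydrogen atoms, the corrections have their median at +18.1 kcal/mol; +16.1 kcal/mol to +19.7 kcal/mol holds four in five; for a similar step of a class not counted here: add 18.1 kcal/mol to its electronic reaction energy; margin 2.0 kcal/mol. The margin is too narrow for some kinds of joining, though, whose correction is only about 15 kcal/mol. In this one class 231 steps are counted: median correction +18.6 kcal/mol, four fifths of them between +17.1 kcal/mol and +20.4 kcal/mol; this step's own correction lies inside that range. On a further step of the class the estimate of the reaction energy in free energy is its electronic reaction energy plus 18.6 kcal/mol, give or take 1.8 kcal/mol (how far that range reaches from its median); neither margin says how accurate a reaction energy is at this level: each measures the spread of the correction. The coarser rule, worked on this step, gives -65.6 kcal/mol where the calculation has -64.8 kcal/mol: 0.8 kcal/mol apart, inside the coarser rule's margin of 2.0 kcal/mol. By the class's median, -83.7 kcal/mol plus 18.6 kcal/mol, the estimate for this step is -65.1 kcal/mol: a gap of 0.3 kcal/mol to the computed -64.8 kcal/mol, inside the class's margin of 1.8 kcal/mol; the nearer estimate is the class's.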